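Notes to self, starting from the drawings. The alkene `CS(=O)(=O)/[CH:8]=[CH:6]/C` has two reacting carbons joined by a double bond. C8 carries the methylsulfonyl group and one hydrogen, and C6 carries the methyl group and one hydrogen. The other molecule, `[N-:1]=[N+:3]=[O:2]`, is a chain of three atoms with N3 in the middle, a formal negative charge on N1 and a formal positive charge on N3. The chain ends, N1 and O2, are the atoms that can bond to the alkene carbons.

That gives a fork, with two ways to lay the chain across the double bond. On the methylsulfonyl-bearing carbon at nitrogen path, drawn as `[N-:1]=[N+:3]=[O:2].CS(=O)(=O)/[CH:8]=[CH:6]/C>>CS(=O)(=O)[C@H:8]1[N:1]=[N:3][O:2][C@@H:6]1C`, N1-C8 and O2-C6 form. The product `C[C@H]1ON=N[C@@H]1S(C)(=O)=O` has the sulfonyl-bearing ring carbon bonded to nitrogen and the methyl-bearing ring carbon bonded to oxygen. On the methylsulfonyl-bearing carbon at oxygen path, drawn as `[N-:1]=[N+:3]=[O:2].CS(=O)(=O)/[CH:8]=[CH:6]/C>>CS(=O)(=O)[C@@H:8]1[O:2][N:3]=[N:1][C@H:6]1C`, O2-C8 and N1-C6 form instead, giving `C[C@@H:6]1[N:1]=[N:3][O:2][C@H:8]1S(C)(=O)=O`. Each product has a five-membered ring of N1, N3, O2, C6 and C8. In each, the carbon-carbon double bond of the alkene drops to a single bond, and O2-N3 drops to a single bond too. The two paths use the same atoms and differ only in which chain end meets which carbon.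

From the structures alone, one would want to know which end goes where. The forecaster reasoned that N1 would be the nucleophilic end of the chain and O2 the weakly bonding end, but was probably mistaken about the nucleophilic end, which in nitrous oxide is usually taken to be the oxygen. It reasoned that the sulfonyl group would leave C6 as the electrophilic carbon of the alkene. The forecaster expected that N1 would reach for C6 and that O2 would close onto C8. The opposite pairing was thought to be a mismatch. The forecaster judged that the methylsulfonyl-bearing carbon at oxygen path would have the lower barrier. The forecaster assumed that the gap would be of the size such cycloadditions usually show with a single activating group.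

Here the level is ωB97M-V/def2-TZVP//B3LYP-D3(BJ)/def2-SVP in the gas phase, energies are told in electronic energy and a barrier is measured from the separated molecules, save where something else is named. On the order of the two barriers, the blind forecast that the methylsulfonyl-bearing carbon at oxygen path would have the lower barrier does not hold: the barrier in electronic energy above the separated molecules at ωB97M-V/def2-TZVP//B3LYP-D3(BJ)/def2-SVP in the gas phase on the methylsulfonyl-bearing carbon at nitrogen path, 28.9 kcal/mol, is lower than that on the methylsulfonyl-bearing carbon at oxygen path, 30.7 kcal/mol. The blind forecast of 3.0 kcal/mol for the gap by which the methylsulfonyl-bearing carbon at oxygen path would lie below the other, both barriers taken in electronic energy above the separated molecules at ωB97M-V/def2-TZVP//B3LYP-D3(BJ)/def2-SVP in the gas phase, came out 4.8 kcal/mol too large.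

The methylsulfonyl-bearing carbon at nitrogen path is favoured over the methylsulfonyl-bearing carbon at oxygen path, of the paths computed: the barrier in electronic energy above the separated molecules at ωB97M-V/def2-TZVP//B3LYP-D3(BJ)/def2-SVP in the gas phase of the methylsulfonyl-bearing carbon at oxygen path lies 1.8 kcal/mol above that of the methylsulfonyl-bearing carbon at nitrogen path.

Next, the two transition states side by side. For these, the charges are IAO charges and the bond orders are of Wiberg's kind, in the IAO basis, at B3LYP-D3(BJ)/def2-SVP. How far have the new bonds come? The mean share of their change in bond order that the two forming bonds have made at the transition state of the methylsulfonyl-bearing carbon at nitrogen path, 40%, and that at the transition state of the methylsulfonyl-bearing carbon at oxygen path, 40%, are about the same. Where does each transition state sit on its path? The transition state of the methylsulfonyl-bearing carbon at nitrogen path is early, and the transition state of the methylsulfonyl-bearing carbon at oxygen path is central. Do the two new bonds form evenly? The synchronicity at the transition state of the methylsulfonyl-bearing carbon at nitrogen path, 0.93, is larger than that at the transition state of the methylsulfonyl-bearing carbon at oxygen path, 0.84.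

Now the charges. The oxygen and the two alkene carbons come to -0.27 e on O2 at the transition state of the methylsulfonyl-bearing carbon at nitrogen path, -0.37 e on C8 and -0.03 e on C6. The same three atoms on the other path come to -0.29 e on O2 at the transition state of the methylsulfonyl-bearing carbon at oxygen path, -0.31 e on C8 and -0.09 e on C6. At the chain's nitrogen end, the charge on N1 at the transition state of the methylsulfonyl-bearing carbon at nitrogen path, -0.17 e, is more negative than that at the transition state of the methylsulfonyl-bearing carbon at oxygen path, -0.14 e.

Then the two products. The reaction energy in electronic energy between the separate, relaxed molecules of the two sides at ωB97M-V/def2-TZVP//B3LYP-D3(BJ)/def2-SVP in the gas phase on the methylsulfonyl-bearing carbon at nitrogen path, -10.8 kcal/mol, is higher than that on the methylsulfonyl-bearing carbon at oxygen path, -11.9 kcal/mol.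

Last, the geometry calculation has its own pair of barriers: the barrier in electronic energy above the separated molecules at B3LYP-D3(BJ)/def2-SVP in the gas phase on the methylsulfonyl-bearing carbon at nitrogen path, 22.8 kcal/mol, is lower than that on the methylsulfonyl-bearing carbon at oxygen path, 24.8 kcal/mol.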